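The groups on and next to the reacting atoms can be read directly from the reaction as drawn, `[CH:3]#[N+:7][S-:9].C[C:8](c1cccnc1)=[CH2:4]>>C[C@:8]1(c2cccnc2)[CH:3]=[N:7][S:9][CH2:4]1`. As drawn, from left to right, this step is a 1,3-dipolar cycloaddition of a nitrile sulfide to an alkene.

The nitrile sulfide `[CH:3]#[N+:7][S-:9]` is a chain of three heavy atoms. C3 carries one hydrogen and is triply bonded to N7. N7 carries the formal positive charge and is singly bonded to S9, which carries the formal negative charge and ends the chain. The hydrogen on C3 is the one substituent on this chain, and S9 bears none.

The alkene `[CH2:4]=[C:8](C)c1cccnc1` has two unlike ends. C4 is a methylene end, with two hydrogens and no further substituent. C8 carries no hydrogen: it bears a methyl group and a pyridine ring. The ring is attached through a carbon that is separated from the ring nitrogen by one further ring carbon, and that nitrogen is bonded to none of the reacting atoms.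

The drawing pairs the ends of the two molecules in one definite way. C3-C8 forms, joining the carbon end of the nitrile sulfide to the substituted alkene carbon. S9-C4 forms, joining the sulfur end to the methylene end. Two bonds form, and no bond breaks. C3-N7, a triple bond as drawn, drops to a double bond. C8-C4, a double bond as drawn, drops to a single bond.

The product `C[C@:8]1(c2cccnc2)[CH:3]=[N:7][S:9][CH2:4]1` is neutral, and what is new in it is a five-membered ring of C8, C3, N7, S9 and C4, with sulfur and nitrogen adjacent. C3 keeps its hydrogen and now bears C8. S9 now bears C4. C8 now has four carbon neighbours, the methyl group, the pyridine ring, C3 and C4, and it is drawn as a stereocentre.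

Both barriers count from the separated molecules, at B3LYP-D3(BJ)/def2-SVP, with geometries and harmonic frequencies of that level, as ideal gases at 298.15 K and 1 atm each; in this class two molecules meet at the saddle point. Added here are the changes in zero-point energy and thermal enthalpy and the entropy term, which is minus the temperature times the change in entropy. A correction of +12.7 kcal/mol leads from 4.6 kcal/mol in electronic energy to 17.3 kcal/mol in free energy. Two molecules become one unit at the saddle point, so free motion turns into vibration: the entropy term alone comes to +12.3 kcal/mol. Over 491 counted reactions of the class: a median of +13.3 kcal/mol, +12.2 kcal/mol to +14.8 kcal/mol for four in five; here it lies inside that range. Among these reactions a correction of +13.3 kcal/mol brought the electronic barrier to the one in free energy, within a margin of 1.5 kcal/mol, in at least four cases in five. 4.6 kcal/mol plus 13.3 kcal/mol makes 17.9 kcal/mol; computed: 17.3 kcal/mol; the gap, 0.6 kcal/mol, lies inside the margin.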